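`CCOC(=O)[C@]1([C:2](C)=[O:1])SC[C@@H](N(C)C)CS1.[IrH+:7]<-1<-2<-3<-45(<-[c]6(C)[c]1([c]2([c]3([c-]64C)C)C)C)<-[NH2:5]CC[N:6]5S(c1ccc(C)cc1)(=O)=O`

The organic partner is a methyl ketone whose carbonyl carbon C2, carrying O1, is bound to a carbon of a six-membered ring; that ring carbon also holds an ethyl ester and both ring sulfurs, and a dimethylamino group sits on the ring carbon between the two methylenes. Here it meets its iridium partner: `CCOC(=O)[C@]1([C:2](C)=[O:1])SC[C@@H](N(C)C)CS1.[IrH+:7]<-1<-2<-3<-45(<-[c]6(C)[c]1([c]2([c]3([c-]64C)C)C)C)<-[NH2:5]CC[N:6]5S(c1ccc(C)cc1)(=O)=O>>CCOC(=O)[C@]1([C@@H:2](C)[OH:1])SC[C@@H](N(C)C)CS1.[Ir+:7]<-1<-2<-3<-45([NH:5]CC[N:6]5S(c5ccc(cc5)C)(=O)=O)<-[c-]5(C)[c]1([c]2(C)[c]3([c]45C)C)C`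

The step is the reduction of a carbonyl group by an iridium hydride and the amine bound beside it. On Ir7 sit H7, N5 and N6, and N5 carries H5. The ligands on Ir7 at the start include pentamethylcyclopentadienyl and a tosylated ethylenediamine. The charges drawn on the metal and on its ring cancel, and the complex is neutral. Both geometries and energies were obtained with OrbMol v2, a neural network potential. As the drawing has it, C2-H7 and O1-H5 form while Ir7-H7 and N5-H5 break. At the start and at the end the two molecules lie together as a single complex.

The forecaster was given the structures, the type of step, the method and a remark on the start, but no number. The forecaster took the metal centre for a neutral, saturated iridium hydride, with the methylated ring pushing charge onto H7 and the tosyl group on N6 pulling charge away, which made H5 on N5 more acidic. It judged C2 unusually electrophilic, as its quaternary neighbour carried an ester and two sulfurs, and it reckoned this would lower the barrier and bring the saddle point earlier, while the crowding round that carbon and the bulky ring on the metal pushed the barrier back up somewhat. It pictured one concerted but uneven transfer, with the ketone staying outside the metal's own ligands and H7 moving well ahead of H5. In its view O1 was already held by a hydrogen bond to H5 in the starting form, and the charge separation looked mild, which argued for a low barrier. At the saddle point it saw Ir7-H7 stretched only a little and H7 still far from C2, as in an early transfer. For the energy change it set the cost of forming the amido against the gain from reducing an activated ketone, with the alcohol staying hydrogen-bonded to N5, and it settled on a step slightly uphill.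

OrbMol v2 imitates ωB97M-V/def2-TZVPD, and a small network trained at that level on similar steps corrected its electronic energies. Zero-point energy is missing from the electronic energies, while a hydrogen moves in this step. Barriers count from the starting minimum, in gas-phase electronic energy. The calculation yields a climb of 21.1 kcal/mol to the saddle point. One arrangement and conformer of the partners was followed, and a lower one is not ruled out. The guess of 10.0 kcal/mol for the barrier came out 11.1 kcal/mol too low. The step ends 6.2 kcal/mol above its start. That leaves a barrier of 14.9 kcal/mol for the way back. The guess of 1.0 kcal/mol for the end minus the start ended up 5.2 kcal/mol too low.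

At the saddle point the hydride lies nearer to carbon than to the metal but still bridges both, and the proton is on the move. Ir7-H7 runs from 1.60 Å in the starting form to 1.99 Å at the top of the barrier; on Ir7-H7 at the saddle the forecaster gave 1.70 Å, which is 0.29 Å too short. At the top of the barrier C2-H7 is 1.23 Å, in the final form 1.09 Å; for C2-H7 in the transition state the guess stood at 1.60 Å, 0.37 Å too long. N5-H5 is 1.02 Å in the starting form and 1.10 Å at the top of the barrier. O1-H5 is 0.98 Å in the final form. The saddle-point length of O1-H5 is left out, as the method fixes it less well. In the starting form O1-C2 is 1.21 Å, at the top of the barrier 1.32 Å, in the final form 1.41 Å. Ir7-N5 is 2.16 Å in the starting form, 2.12 Å at the top of the barrier and 1.97 Å in the final form. In the starting form Ir7-N6 is 2.11 Å, at the top of the barrier 2.09 Å, in the final form 2.03 Å. The angle Ir7-H7-C2 measures 156° at the top of the barrier, and the angle N5-H5-O1 measures 157° at the top of the barrier. The other steps of the cycle were left out.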